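Reading this as someone who makes such rings, I start with what hangs on each reacting carbon. The step as drawn is `O=c1o[cH:3][cH:1][cH:5][c:2]1C(F)(F)F.CO[C:7]#[CH:4]>>CO[C:7]1=[CH:4][C@H:3]2OC(=O)[C@:2]1(C(F)(F)F)[CH:5]=[CH:1]2`. As drawn, from left to right, this step is a Diels-Alder reaction of a 2-pyrone with an alkyne.

In the pyrone ring, C2 carries the trifluoromethyl group and is bonded to the ring carbonyl carbon. C3 carries a hydrogen and is bonded to the ring oxygen. C1 and C5 are the two ring carbons between C3 and C2, each with its own hydrogen. On the alkyne, C7 carries the methoxy group and C4 carries a hydrogen.

Two bonds form, C2-C7 and C3-C4, so the carbon with the trifluoromethyl group meets the carbon with the methoxy group, and the carbon beside the ring oxygen meets the alkyne carbon with the hydrogen. The product holds a new six-membered ring of carbon atoms, spanned by a bridge of the ring oxygen and the carbonyl carbon. In the same step C5-C1 rises to a double bond, while C1-C3 and C2-C5 drop to single bonds. The product has a double bond between C7 and C4, with the methoxy group still on C7.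

The drawing leaves open how high the climb is, where along the way the top stands, and whether the two new bonds come together or one after the other.

For the numbers, what follows is electronic energy at B3LYP-D3(BJ)/def2-SVP in the gas phase wherever nothing else is named, with each barrier counted from the complex of the two partners. For the bonds, by bond order is meant the Wiberg bond order in the IAO basis.

The two distances to watch are C2-C7 and C3-C4. 3% into the stretch of the path in which the bonds change, the electronic energy at B3LYP-D3(BJ)/def2-SVP in the gas phase stands at 12.3 kcal/mol above the complex of the two partners; C2-C7 is 3.05 Å long (bond order 0.03), C3-C4 is 2.38 Å long (0.10).

Where does the transition state lie? The transition state lies at 27% of the stretch of the path in which the bonds change.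

How high does that top stand? The calculation gives a barrier of 22.7 kcal/mol in electronic energy above the complex of the two partners at B3LYP-D3(BJ)/def2-SVP in the gas phase. Set beside it is a barrier of 26.9 kcal/mol in electronic energy above the complex of the two partners at ωB97M-V/def2-TZVP//B3LYP-D3(BJ)/def2-SVP in the gas phase.

How far have the bond changes come at that point? Judged by how far the bond changes have come at the transition state, 33% on average (under 40% early, over 60% late), the transition state is early; the per cent of the stretch says where it lies on the way, which is another measure.

Which of the two new bonds moves first, C2-C7 or C3-C4? Along the path C3-C4 changes before C2-C7. C3-C4 reaches half of its change at 26% of the stretch of the path in which the bonds change, and C2-C7 reaches half of its change at 62% of that stretch. At the transition state itself, C3-C4 is further along than C2-C7 at the transition state. Along the path the bonds change in one stage.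

Now back to C2-C7 and C3-C4, at the closing part of the stretch. 99% into the stretch of the path in which the bonds change, the electronic energy at B3LYP-D3(BJ)/def2-SVP in the gas phase stands at 19.1 kcal/mol below the complex of the two partners; C2-C7 is 1.68 Å long (bond order 0.86), C3-C4 is 1.51 Å long (1.00). At 99% of that stretch the path is not yet at its end: the energy there lies 18.5 kcal/mol above the minimum at the product end of the path. The step comes out with a reaction energy of -37.6 kcal/mol in electronic energy between the minima at the two ends of the path at B3LYP-D3(BJ)/def2-SVP in the gas phase.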